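We have two molecules on the board. In `CC(C)/[CH:5]=[S+:8]/[O-:7]` the isopropyl group sits on C5, and C5 is double-bonded to S8, which carries O7 with a formal negative charge. In `[CH:1]#[C:4]c1ccccn1` C4 and C1 share a triple bond; the pyridyl ring sits on C4, attached through the ring carbon next to nitrogen, and C1 bears a hydrogen.

The two ends of the chain C5, S8, O7 have to reach the two alkyne carbons, and we can draw that in two ways. Each way closes a ring of five atoms. On the substituted carbon at oxygen path, C5-C1 forms and O7-C4 forms, and the product is `CC(C)[C@@H:5]1[CH:1]=[C:4](c2ccccn2)[O:7][S:8]1`. On the substituted carbon at carbon path, C5-C4 forms and O7-C1 forms, and the product is `CC(C)[C@H:5]1[S:8][O:7][CH:1]=[C:4]1c1ccccn1`. In both drawings C5-S8 drops to a single bond and C4-C1 drops to a double bond.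

What might one say from the drawing alone? The forecaster reasoned that C5 would carry the large coefficient in the highest occupied orbital of its molecule. It reasoned that the pyridyl ring would place the large coefficient of the lowest unoccupied orbital of the alkyne on C1. The forecaster reasoned that pairing C5 with C1 would give the lower barrier. The forecaster argued that the isopropyl group and the pyridyl ring would also stay apart on that path. The forecaster thought that joining C5 to C4 would bring the two groups against each other. The forecaster expected that the substituted carbon at oxygen path would have the lower barrier.

What follows is electronic energy at ωB97M-V/def2-TZVP on geometries from B3LYP-D3(BJ)/def2-SVP in the gas phase wherever nothing else is named, with each barrier counted from the separated molecules. The blind forecast that the substituted carbon at oxygen path would have the lower barrier does not hold: the barrier in electronic energy above the separated molecules at ωB97M-V/def2-TZVP//B3LYP-D3(BJ)/def2-SVP in the gas phase on the substituted carbon at carbon path, 19.4 kcal/mol, and that on the substituted carbon at oxygen path, 20.2 kcal/mol, are about the same.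

Let us write the distance between those two values beside them: the barrier in electronic energy above the separated molecules at ωB97M-V/def2-TZVP//B3LYP-D3(BJ)/def2-SVP in the gas phase of the substituted carbon at oxygen path and that of the substituted carbon at carbon path lie 0.8 kcal/mol apart, which counts as about the same. The substituted carbon at carbon path and the substituted carbon at oxygen path lie too close to name a winner.

Now we go to the transition states themselves and ask how far each new bond has come. The charges are IAO charges and the bond orders are of Wiberg's kind, in the IAO basis, at B3LYP-D3(BJ)/def2-SVP. The transition state is early in both paths. We begin with the pair of new bonds on the substituted carbon at oxygen path: C5-C1 has covered 40% of the way to its product bond order at the transition state of the substituted carbon at oxygen path, and O7-C4 has covered 18% of the way to its product bond order. C5-C1 is further along than O7-C4 at the transition state of the substituted carbon at oxygen path. We turn to the other pair, where C5-C4 has covered 26% of the way to its product bond order at the transition state of the substituted carbon at carbon path, and O7-C1 has covered 34% of the way to its product bond order.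

Next we write charges beside the atoms, starting with the two ends of the chain. At the carbon end, the charge on C5 at the transition state of the substituted carbon at carbon path, -0.26 e, and that at the transition state of the substituted carbon at oxygen path, -0.27 e, are about the same. At the oxygen end, the charge on O7 at the transition state of the substituted carbon at carbon path, -0.67 e, is more positive than that at the transition state of the substituted carbon at oxygen path, -0.74 e. The two alkyne carbons come next, and the substituted carbon at oxygen path shows a charge of -0.22 e on C1 at the transition state of the substituted carbon at oxygen path and a charge of 0.04 e on C4. The substituted carbon at carbon path shows a charge of -0.10 e on C4 at the transition state of the substituted carbon at carbon path and a charge of -0.09 e on C1.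

We move along to the two products, and there the reaction energy in electronic energy between the separate, relaxed molecules of the two sides at ωB97M-V/def2-TZVP//B3LYP-D3(BJ)/def2-SVP in the gas phase on the substituted carbon at carbon path, -56.6 kcal/mol, and that on the substituted carbon at oxygen path, -57.3 kcal/mol, are about the same. One more pair of barriers goes on the board, where the barrier in electronic energy above the separated molecules at B3LYP-D3(BJ)/def2-SVP in the gas phase on the substituted carbon at oxygen path, 9.1 kcal/mol, is higher than that on the substituted carbon at carbon path, 7.7 kcal/mol.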